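What the forecaster could see was the drawing of the step and the list of bonds that change; what it could not see was any number from the calculation. The step as drawn is `C/[N:7]=[CH:4]/[O:8][c:3]1ncc(-c2ccccc2Cl)cn1>>C[N:7]([CH:4]=[O:8])[c:3]1ncc(-c2ccccc2Cl)cn1`. As drawn, from left to right, this step is a Chapman rearrangement.

The reactant carries a six-membered ring with two ring nitrogens. C3 is the ring carbon between these two nitrogens, and a chlorophenyl group stands on the ring carbon opposite C3. O8 links C3 to C4, C4 carries a hydrogen and a double bond to N7, and N7 bears the methyl group. In the product, N7 is bonded to C3, C4 and the methyl group, and C4 carries a double bond to O8. So C3-N7 forms and C3-O8 breaks, while O8-C4 rises to a double bond and C4-N7 drops to a single bond. The ring passes from O8 to N7.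

The forecaster reasoned that the lone pair of N7 should attack C3 as the C3-O8 bond broke. It pictured C3, O8, C4 and N7 closing a cyclic arrangement at the transition state. It reasoned that the imine geometry should let N7 reach C3 with modest distortion. The forecaster argued that the two ring nitrogens next to C3 would spread the negative charge built up during the attack. It expected the chlorophenyl group to withdraw a little further. It reasoned that this should lower the barrier, and that the constrained cyclic arrangement should raise it again. The forecaster thought that the loss of imidate conjugation should also work against the step. It thought that an amide carbonyl in place of a carbon-nitrogen double bond and an aryl ether should give a large driving force. The forecaster concluded that a large driving force and a constrained geometry should lead to a concerted, fairly synchronous transition state. It expected that transition state to be central. It also expected the two partial bonds to be close in length, with C3-N7 slightly the longer.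

For the energies of the step, the level is ωB97M-V/def2-TZVP//B3LYP-D3(BJ)/def2-SVP in the gas phase, the energies are given in free energy (harmonic, 1 M) and a barrier is counted from the minimum at the reactant end of the path, unless something else is named. The whole step comes to a -15.4 kcal/mol reaction energy at ωB97M-V/def2-TZVP//B3LYP-D3(BJ)/def2-SVP in the gas phase, in free energy (harmonic, 1 M), between the minima at the two ends of the path. On the way there, the calculation finds a 34.5 kcal/mol barrier at ωB97M-V/def2-TZVP//B3LYP-D3(BJ)/def2-SVP in the gas phase, in free energy (harmonic, 1 M), above the minimum at the reactant end of the path. The blind forecast of 31.0 kcal/mol for the barrier in free energy (harmonic, 1 M) above the minimum at the reactant end of the path at ωB97M-V/def2-TZVP//B3LYP-D3(BJ)/def2-SVP in the gas phase came out 3.5 kcal/mol too low.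

The geometry of the saddle point comes next, beginning with the new bond. The product has C3-N7 measuring 1.40 Å at the product end of the path, and the optimised saddle point has C3-N7 measuring 1.78 Å at the transition state. The forecast of 1.95 Å for C3-N7 came out 0.17 Å too long.

The bond to the departing oxygen is the other one to measure. The reactant has C3-O8 measuring 1.37 Å at the reactant end of the path, and the saddle point has C3-O8 measuring 1.64 Å at the transition state. The forecast of 1.85 Å for C3-O8 came out 0.21 Å too long.

For the electronic picture of the same structure, by bond order is meant the Wiberg bond order in the IAO basis, by charge the IAO charge, at B3LYP-D3(BJ)/def2-SVP. Around C3 the saddle point shows a bond order of 0.52 for C3-N7 at the transition state and a bond order of 0.60 for C3-O8. C4 carries a bond order of 1.28 for O8-C4 and a bond order of 1.61 for C4-N7. On the nitrogen, the reactant has -0.31 e on N7 at the reactant end of the path, and the saddle point has -0.20 e on N7 at the transition state. On the oxygen, the reactant has -0.31 e on O8 at the reactant end of the path, and the saddle point has -0.36 e on O8 at the transition state.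

How far along the path the saddle point stands is the remaining question. C3-N7 has made 48% of its change in bond order, and C3-O8 has made 39% of its change in bond order. On average the two forming and breaking bonds stand at 43% of their change in bond order. The blind forecast that the transition state would be central holds: the saddle point is central.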